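Which groups sit on the reacting atoms? Drawn with labels, the methyl member is `C/[N+:7]([CH2-:5])=[CH:4]/[C:3](C)=O.C[CH:8]=[CH2:1]>>C[N:7]1[CH2:5][C@@H:8](C)[CH2:1][C@H:4]1[C:3](C)=O`. In the dipole `C/[N+:7]([CH2-:5])=[CH:4]/[C:3](C)=O`, C4 bears an acetyl group through C3, C5 is a bare methylene, and N7 carries a methyl group. In the alkene `C[CH:8]=[CH2:1]`, C1 is a terminal methylene and C8 bears the methyl group. The bonds C4-C1 and C5-C8 form.

What is changed? The second alkene, `COC[CH:8]=[CH2:1]`, has a methoxymethyl group on C8 in place of the methyl group. The change therefore stands on a reacting atom, and its ether oxygen is two bonds away from C8.

What should that change do? The forecaster reasoned that the acetyl group should leave C5 as the nucleophilic end of the dipole. It argued that the methoxymethyl group should pull mildly on the alkene through its oxygen, while methyl would be a weak donor. A slightly lowered set of alkene orbitals should then let the bond to C8 develop a little more easily. The ether oxygen might also make a weak polar contact with a hydrogen of the dipole. Both effects were expected to be weak and to point the same way. The forecaster concluded that the methoxymethyl member would have the lower barrier by a slight margin.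

What follows is electronic energy at ωB97M-V/def2-TZVP on geometries from B3LYP-D3(BJ)/def2-SVP in the gas phase, with each barrier counted from the separated molecules, wherever nothing else is named. The blind forecast that the methoxymethyl member would have the lower barrier holds: the barrier in electronic energy above the separated molecules at ωB97M-V/def2-TZVP//B3LYP-D3(BJ)/def2-SVP in the gas phase for the methoxymethyl member, 3.9 kcal/mol, is lower than that for the methyl member, 5.9 kcal/mol. As for the size of the effect, the blind forecast of 1.2 kcal/mol for the gap by which the methoxymethyl member would lie below the other, both barriers taken in electronic energy above the separated molecules at ωB97M-V/def2-TZVP//B3LYP-D3(BJ)/def2-SVP in the gas phase, came out 0.8 kcal/mol too small, which counts as a hit.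

How large is the effect on the barrier? In the calculation, the barrier in electronic energy above the separated molecules at ωB97M-V/def2-TZVP//B3LYP-D3(BJ)/def2-SVP in the gas phase of the methoxymethyl member lies 2.0 kcal/mol below that of the methyl member.

Where does the change show at the transition state? Charges are IAO charges and bond orders are Wiberg bond orders in the IAO basis, at B3LYP-D3(BJ)/def2-SVP. Here the transition state is early in both members. The varied group stands on C8, where C5-C8 forms, and that atom is the place to look. At this atom, the charge on C8 at the transition state of the methoxymethyl member, -0.17 e, is more negative than that at the transition state of the methyl member, -0.14 e. Beyond C8, the two members are about the same in the mean share of their change in bond order that the two forming bonds have made, the charge on C4, the charge on C5, the charge on C1 and the synchronicity, all at the transition state.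

Where does the step end? Each path ends in a five-membered ring, `CC(=O)[C@@H]1C[C@H](C)CN1C` for the methyl member and `COC[C@H]1C[C@@H](C(C)=O)N(C)C1` for the methoxymethyl member. For these closed rings, the reaction energy in electronic energy between the separate, relaxed molecules of the two sides at ωB97M-V/def2-TZVP//B3LYP-D3(BJ)/def2-SVP in the gas phase for the methyl member, -56.9 kcal/mol, and that for the methoxymethyl member, -57.7 kcal/mol, are about the same.

And how do the two barriers compare at the level used for the geometries? Here the calculation finds that the barrier in electronic energy above the separated molecules at B3LYP-D3(BJ)/def2-SVP in the gas phase for the methoxymethyl member, 0.0 kcal/mol, is lower than that for the methyl member, 2.0 kcal/mol.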